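`c1ccc(O/[CH:8]=[CH:7]\[CH2:5][O:9][C:4]#[N:6])cc1`

Six atoms make up the ring in which the bonds of this step change: C8, C7, C5, O9, C4 and N6. The reaction as drawn is `c1ccc(O/[CH:8]=[CH:7]\[CH2:5][O:9][C:4]#[N:6])cc1>>c1ccc(O[C@@H:8]([N:6]=[C:4]=[O:9])[CH:7]=[CH2:5])cc1`. As drawn, from left to right, this step is a [3,3]-sigmatropic rearrangement of an allylic cyanate or thiocyanate to an isocyanate or isothiocyanate.

In the reactant, a phenoxy group stands on C8, and C8 is joined to C7 by a double bond. C7 carries the methylene carbon C5, C5 carries O9, and O9 carries the cyano group, in which C4 is bonded to N6 by a triple bond. In the drawn product, the phenoxy group still stands on C8, which now also carries N6, and the vinyl group built from C7 and C5 is attached to C8 as well.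

Read from the two drawings, N6-C8 forms and O9-C5 breaks. Along the carbon chain, C5-C7 rises to a double bond and C7-C8 drops to a single bond. C4-O9 rises to a double bond, and N6-C4, drawn triple on the left, is drawn double on the right. The drawing gives the two ends of the way. How high the way climbs, where its summit lies and how the changes are timed are left to the calculation.

Following that way calls for two conventions. Energies are given in electronic energy at B3LYP-D3(BJ)/def2-SVP in the gas phase, unless something else is named, and a barrier is counted from the minimum at the reactant end of the path. For the bonds, the bond orders are of Wiberg's kind, in the IAO basis and the charges are IAO charges.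

Two pairs of atoms carry the account from here: N6 with C8, and O9 with C5. 2% into the stretch of the path in which the bonds change, the electronic energy at B3LYP-D3(BJ)/def2-SVP in the gas phase stands at 4.2 kcal/mol above the minimum at the reactant end of the path; N6-C8 is 2.94 Å long (bond order 0.01), O9-C5 is 1.60 Å long (0.73).

Where on this stretch does the transition state lie? The transition state comes at 29% of the stretch of the path in which the bonds change. Judged by how far the bond changes have come at the transition state, 36% on average (under 40% early, over 60% late), the transition state is early; the per cent of the stretch says where it lies on the way, which is another measure. The calculation gives a 10.0 kcal/mol barrier in electronic energy above the minimum at the reactant end of the path at B3LYP-D3(BJ)/def2-SVP in the gas phase. Beside it stands a 14.2 kcal/mol barrier in electronic energy above the minimum at the reactant end of the path at ωB97M-V/def2-TZVP//B3LYP-D3(BJ)/def2-SVP in the gas phase.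

Do O9-C5 and N6-C8 change together or one after the other? Along the path O9-C5 changes before N6-C8. At the saddle point itself, at the transition state, O9-C5 is further along than N6-C8. Each of the two bonds has its own mark on the stretch: O9-C5 reaches half of its change at 21% of the stretch of the path in which the bonds change, and N6-C8 reaches half of its change at 73% of that stretch. As for the profile, the path has a single stage.

N6-C8 and O9-C5 remain the bonds to look at. 74% into the stretch of the path in which the bonds change, the electronic energy at B3LYP-D3(BJ)/def2-SVP in the gas phase stands at 0.6 kcal/mol below the minimum at the reactant end of the path; N6-C8 is 1.96 Å long (bond order 0.50), O9-C5 is 2.67 Å long (0.04). The point at 74% of that stretch is not the path's end: its energy stands 26.9 kcal/mol above the minimum at the product end of the path. The step has a reaction energy of -27.5 kcal/mol in electronic energy between the minima at the two ends of the path at B3LYP-D3(BJ)/def2-SVP in the gas phase.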